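The ring of `O=[C:9]1[CH2:4][C@@H:6](c2cccc(C(F)(F)F)c2)[O:1]1` is a four-membered lactone built from O1, C9, C4 and C6. C9 carries the carbonyl oxygen outside the ring and is bonded to the ring oxygen O1 and to the methylene carbon C4. C6 carries one hydrogen and an aryl ring with a trifluoromethyl group in the meta position, and it is bonded to O1 and to C4. Two opposite pairs of ring bonds can break, and each pair opens a path from the same reactant. In the loss of a ketene, C4-C6 and O1-C9 break, while C4-C9 and C6-O1 each rise to a double bond. The fragments of this path are the ketene `[CH2:4]=[C:9]=O` and the aromatic aldehyde `[O:1]=[CH:6]c1cccc(C(F)(F)F)c1`. In the loss of carbon dioxide, C4-C9 and C6-O1 break, while O1-C9 and C4-C6 each rise to a double bond. The fragments of this path are `O=C=O` and the alkene `[CH2:4]=[CH:6]c1cccc(C(F)(F)F)c1`, in which the aryl ring stays on C6. Each bond that breaks on one path is a bond that rises to a double bond on the other.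

The forecaster reasoned that carbon dioxide would be a far better leaving fragment than ketene. The forecaster argued that the new alkene would gain conjugation with the aryl ring. The forecaster pictured C6-O1 stretching first, with positive charge at the benzylic C6 and a carboxylate end spread over two oxygens. The forecaster judged that neither sequence of bond breaking on the ketene path would offer comparable relief, and that the ketene fragment would be high in energy. The forecaster expected that the loss of carbon dioxide path would have the lower barrier, and it guessed how wide the gap between the two barriers would be.

Energies are given in electronic energy at ωB97M-V/def2-TZVP//B3LYP-D3(BJ)/def2-SVP in the gas phase, unless something else is named, and a barrier is counted from the reactant at its lowest located minimum. On the order of the two barriers, the blind forecast that the loss of carbon dioxide path would have the lower barrier holds: the barrier in electronic energy above the reactant at its lowest located minimum at ωB97M-V/def2-TZVP//B3LYP-D3(BJ)/def2-SVP in the gas phase on the loss of a ketene path, 53.9 kcal/mol, is higher than that on the loss of carbon dioxide path, 40.4 kcal/mol. The blind forecast of 12.0 kcal/mol for the gap by which the loss of carbon dioxide path would lie below the other, both barriers taken in electronic energy above the reactant at its lowest located minimum at ωB97M-V/def2-TZVP//B3LYP-D3(BJ)/def2-SVP in the gas phase, came out 1.5 kcal/mol too small, which counts as a hit.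

The two transition states come next. The charges are IAO charges and the bond orders are of Wiberg's kind, in the IAO basis, at B3LYP-D3(BJ)/def2-SVP. As a measure of how the ring comes apart, on average the two breaking bonds stand at 55% of their change in bond order at the transition state of the loss of a ketene path. Within that pair of bonds, at the transition state of the loss of a ketene path, C4-C6 is further along than O1-C9, and the path shows a synchronicity of 0.77 at the transition state of the loss of a ketene path. Turning to the other path, on average the two breaking bonds stand at 58% of their change in bond order at the transition state of the loss of carbon dioxide path. Within this second pair, at the transition state of the loss of carbon dioxide path, C4-C9 is less advanced than C6-O1, and the path shows a synchronicity of 0.59 at the transition state of the loss of carbon dioxide path. Set side by side, the mean share of their change in bond order that the two breaking bonds have made at the transition state of the loss of a ketene path, 55%, and that at the transition state of the loss of carbon dioxide path, 58%, are about the same, and the synchronicity at the transition state of the loss of a ketene path, 0.77, is larger than that at the transition state of the loss of carbon dioxide path, 0.59. Along the reaction coordinate, the transition state is central in both paths.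

Comparing the two saddle points, the barrier in electronic energy above the reactant at its lowest located minimum at ωB97M-V/def2-TZVP//B3LYP-D3(BJ)/def2-SVP in the gas phase of the loss of carbon dioxide path lies 13.5 kcal/mol below that of the loss of a ketene path. For this fork, the loss of carbon dioxide path is favoured over the loss of a ketene path, of the paths computed. Past the saddle points, the reaction energy in electronic energy between the separate, relaxed molecules of the two sides at ωB97M-V/def2-TZVP//B3LYP-D3(BJ)/def2-SVP in the gas phase on the loss of carbon dioxide path, -10.1 kcal/mol, is lower than that on the loss of a ketene path, 28.4 kcal/mol. A further pair of barriers completes the energies: the barrier in electronic energy above the reactant at its lowest located minimum at B3LYP-D3(BJ)/def2-SVP in the gas phase on the loss of carbon dioxide path, 33.5 kcal/mol, is lower than that on the loss of a ketene path, 46.7 kcal/mol.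

The charges on the four ring atoms remain to be compared. At C4, the charge on C4 at the transition state of the loss of carbon dioxide path, -0.37 e, is more positive than that at the transition state of the loss of a ketene path, -0.46 e. At the carbon that bears the aryl ring, the charge on C6 at the transition state of the loss of a ketene path, 0.19 e, is more positive than that at the transition state of the loss of carbon dioxide path, 0.08 e. On the ring oxygen, the charge on O1 at the transition state of the loss of carbon dioxide path, -0.52 e, is more negative than that at the transition state of the loss of a ketene path, -0.34 e. For the carbonyl carbon, the charge on C9 at the transition state of the loss of a ketene path, 0.45 e, is more negative than that at the transition state of the loss of carbon dioxide path, 0.57 e. Does the charge on C9 at the transition state go along with the barrier here?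

In this pair the lower barrier in electronic energy above the reactant at its lowest located minimum at ωB97M-V/def2-TZVP//B3LYP-D3(BJ)/def2-SVP in the gas phase goes with the more positive charge on C9 at the transition state.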